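Notes to self on the addition of `Br[c:8]1o[cH:7][cH:3][cH:4]1` to `C=C[CH:6]=[O:2]`. Start with who carries what. In the furan, C8 bears the bromine and sits next to the ring oxygen; C7 is the other carbon next to that oxygen and carries a hydrogen. C4 and C3 are the two ring carbons in between, each with a hydrogen. In the aldehyde, C6 is the carbonyl carbon, O2 its oxygen, and a vinyl group hangs on C6. That vinyl group stays as drawn in the product `C=C[C@H:6]1[C@:8]2(Br)O[C@@H:7]([CH:3]=[CH:4]2)[O:2]1`; here the carbonyl group reacts, and the alkene is a spectator.

Bond bookkeeping from the drawings. Two new bonds: C8-C6 forms and C7-O2 forms. C6-O2 drops to a single bond. In the furan part, C8-C4 drops to a single bond, C3-C7 drops to a single bond, and C4-C3 rises to a double bond. The product is bicyclic, with the old furan oxygen bridging C8 and C7, and the bromine still on C8. At the saddle point the reacting atoms form a ring of six atoms, and the approach is endo.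

Setup to remember: the saddle point and the minima on both sides were optimised at a single level, and every other level is a single point on those geometries. Convention for what comes next: the level is B3LYP-D3(BJ)/def2-SVP in the gas phase and the energies are given in electronic energy, unless something else is named; a barrier is counted from the separated molecules.

Questions. How high is the barrier at the geometry's own level? What does the reaction energy come to there? How does each number differ at the other levels?

For the geometry's own level the calculation finds a barrier of 23.9 kcal/mol in electronic energy above the separated molecules at B3LYP-D3(BJ)/def2-SVP in the gas phase. The energy balance of the step is a reaction energy of 6.5 kcal/mol in electronic energy between the separate, relaxed molecules of the two sides at B3LYP-D3(BJ)/def2-SVP in the gas phase.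

Next functional, first basis set. The single points yield a barrier of 22.1 kcal/mol in electronic energy above the separated molecules at M06-2X/6-31G(d)//B3LYP-D3(BJ)/def2-SVP in the gas phase. As for the shift, in electronic energy in the gas phase, the change from B3LYP-D3(BJ)/def2-SVP to M06-2X/6-31G(d)//B3LYP-D3(BJ)/def2-SVP lowers the barrier, counted from the separated molecules, by 1.8 kcal/mol. Alongside stands a reaction energy of -1.5 kcal/mol in electronic energy between the separate, relaxed molecules of the two sides at M06-2X/6-31G(d)//B3LYP-D3(BJ)/def2-SVP in the gas phase.

Same functional name, other basis set. Here I get a barrier of 25.5 kcal/mol in electronic energy above the separated molecules at M06-2X/def2-TZVP//B3LYP-D3(BJ)/def2-SVP in the gas phase. For this one, in electronic energy in the gas phase, the change from B3LYP-D3(BJ)/def2-SVP to M06-2X/def2-TZVP//B3LYP-D3(BJ)/def2-SVP raises the barrier, counted from the separated molecules, by 1.6 kcal/mol. The balance of the two sides is a reaction energy of 3.2 kcal/mol in electronic energy between the separate, relaxed molecules of the two sides at M06-2X/def2-TZVP//B3LYP-D3(BJ)/def2-SVP in the gas phase.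

The remaining level comes with a barrier of 22.2 kcal/mol in electronic energy above the separated molecules at PBE0-D3(BJ)/def2-TZVP//B3LYP-D3(BJ)/def2-SVP in the gas phase. Against the geometry's own level, in electronic energy in the gas phase, the change from B3LYP-D3(BJ)/def2-SVP to PBE0-D3(BJ)/def2-TZVP//B3LYP-D3(BJ)/def2-SVP lowers the barrier, counted from the separated molecules, by 1.7 kcal/mol. The matching entry for the two sides is a reaction energy of 1.6 kcal/mol in electronic energy between the separate, relaxed molecules of the two sides at PBE0-D3(BJ)/def2-TZVP//B3LYP-D3(BJ)/def2-SVP in the gas phase.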